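Start with who sits where in `COc1ccc([C@H:8]2[CH:5]=[CH:2][CH2:10][CH:1]=[CH:6]2)cc1>>COc1ccc(-[c:8]2[cH:5][cH:2][cH:10][cH:1][cH:6]2)cc1.[H][H]`. C8 carries H8 and the methoxyphenyl ring, so it is a ring carbon with one hydrogen and one aryl group. C10 is the methylene carbon, with H10 and a second hydrogen that stays on. The neighbours of these two, C5 and C6 beside C8, C2 and C1 beside C10, are vinyl carbons with one hydrogen each. The labelled ring of `COc1ccc([CH:8]2[CH:5]=[CH:2][CH2:10][CH:1]=[CH:6]2)cc1` is six-membered and holds two carbon-carbon double bonds. These are C5-C2 and C1-C6. C8 and C10 are its two saturated carbons, and they stand opposite each other, with C5 and C2 on one side of the ring and C6 and C1 on the other. The methoxy group stands on the methoxyphenyl ring opposite the carbon bonded to C8, and nothing in that ring changes between the two sides of the arrow. No formal charge stands on any drawn structure.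

Now the product side: `COc1ccc(-[c:8]2[cH:5][cH:2][cH:10][cH:1][cH:6]2)cc1` and `[H][H]`. The labelled ring has become a benzene ring, and two hydrogens have left as one molecule. Two carbon-hydrogen bonds break, H8-C8 and C10-H10, and one new bond forms, H8-H10. The two hydrogens that meet therefore start on opposite ring carbons. C8 keeps its aryl group and C10 keeps its other hydrogen. Inside the ring, C8-C5, C8-C6, C2-C10 and C10-C1 gain double-bond character, while C5-C2 and C1-C6 start as the drawn double bonds and end as bonds of the benzene ring. All of this belongs to one step, with one saddle point between the reactant and the two products. What does that step cost?

Energies are electronic, at B3LYP-D3(BJ)/def2-SVP; the barrier is counted from the minimum at the reactant end of the path; each number in a solvent rests on single points at the gas-phase geometries and is set against the gas phase; 0.5 kcal/mol or less counts as about the same. For this step the calculation finds a barrier of 44.9 kcal/mol in the gas phase. The atoms to keep in view are C8 and C10, the two carbons that each give up a hydrogen. In the conductor-like model acetonitrile lowers the barrier by 0.4 kcal/mol and toluene lowers it by 0.2 kcal/mol: both count as about the same as in the gas phase. In SMD acetonitrile lowers the barrier by 0.1 kcal/mol and toluene raises it by 0.1 kcal/mol: both count as about the same as in the gas phase. The conductor-like model and SMD lie within 0.5 kcal/mol of each other in the barrier, for each solvent. The charges are IAO charges. The named atoms are the ring carbons C8, C5, C2, C10, C1 and C6 plus H8 and H10: at them H8-C8 and C10-H10 break, H8-H10 forms, and C8-C5, C8-C6, C2-C10, C10-C1, C5-C2 and C1-C6 change order. Signs aside, the named atoms bear 0.35 e less charge at the transition state than at the reactant end of the path. Of every 100 steps computed alike whose named atoms bear over 0.10 e less charge, signs aside, at the transition state, acetonitrile in the conductor-like model lowers the barrier in 30, leaves it about the same in 35 and raises it in 35: this step is one of the 35 with about the same barrier; in SMD acetonitrile leaves this step's barrier about the same.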